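Two groups sit on the ring of the starting molecule, `CCCn1nnc(-c2ccccc2)n1`: a straight propyl chain and a phenyl ring. The ring that carries them is five-membered, with four nitrogens and one carbon. With labels on the reacting atoms, the molecule is `CCC[n:4]1[n:3][n:5][c:7](-c2ccccc2)[n:6]1`. Walking round the ring, we go from N4 to N3, on to N5, then to C7, then to N6 and back to N4. The propyl chain is attached to N4 through its methylene end. The phenyl ring stands on C7, the one carbon of the ring. N3 and N5 are neighbours and carry no group, and N6, which also carries no group, lies between N4 and C7.

The reaction as drawn is `CCC[n:4]1[n:3][n:5][c:7](-c2ccccc2)[n:6]1>>CCC[N-:4][N+:6]#[C:7]c1ccccc1.[N:3]#[N:5]`. Nothing is added to the starting molecule: one molecule goes to two, and every atom of the start is found in them. The ring opens at two places: C7-N5 breaks and N4-N3 breaks. The pair N3 and N5 leaves as a free molecule of dinitrogen, `[N:3]#[N:5]`, and N3-N5 ends up as its triple bond. What stays behind is the open chain `CCC[N-:4][N+:6]#[C:7]c1ccccc1`, whose three central heavy atoms are N4, N6 and C7. N4 and N6 stay joined, and C7-N6 is drawn in this product as a triple bond. The starting molecule is drawn with no formal charges, whereas the open chain has a formal minus on N4 and a formal plus on N6. The propyl chain stays on N4 and the phenyl ring stays on C7, so the two groups end up at the two ends of the chain.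

As drawn, this reaction is a loss of dinitrogen from a 2,5-disubstituted tetrazole to a nitrile imine; a card of that class is counted over 39 such reactions that we have computed ourselves, each with a path that joins its two ends; all of them have an acceptor group, an alkyl group or a substituted alkyl group as their varied group. At ωB97M-V/def2-TZVP//B3LYP-D3(BJ)/def2-SVP in the gas phase, all energies are electronic; a barrier counts from the minimum at the reactant end of the path. Eight of ten barriers of the card lie between 45.7 kcal/mol and 52.9 kcal/mol; the median is 51.5 kcal/mol. Tried on its own members, each left out in turn, the median of the others misses the calculated barrier by 2.3 kcal/mol on the mean; 79% of these estimates lie within two kcal/mol. This reaction's own estimate, made without it, is 51.4 kcal/mol. The calculation gives a barrier of 52.2 kcal/mol. That lies inside the span of the card's middle eight tenths. At 0.8 kcal/mol too low, the estimate's miss is smaller than the card's mean error of 2.3 kcal/mol. At the saddle point, for C7-N5 eight of ten of the card's reactions have 1.78 Å to 1.83 Å, the card estimates 1.81 Å, and the calculation gives 1.83 Å; for N4-N3 eight of ten of the card's reactions have 2.13 Å to 2.26 Å, the card estimates 2.16 Å, and the calculation gives 2.16 Å. As judged by how far its bonds have changed, the saddle point is late.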